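Which bonds have to be made and which broken in `CC(=O)OCc1ccc(-[n:7]2[n:9][n:2][c:6](C)[n:4]2)cc1>>CC(=O)OCc1ccc([N-:7][N+:4]#[C:6]C)cc1.[N:9]#[N:2]`? As drawn, nothing new has to be made: C6-N2 breaks and N7-N9 breaks. Both belong to the five-membered ring of the reactant, which holds four nitrogens and one carbon. N9 and N2 leave as dinitrogen, and the drawn product carries a positive formal charge on N4 and a negative one on N7. As drawn, from left to right, this step is a loss of dinitrogen from a 2,5-disubstituted tetrazole to a nitrile imine.

The saddle point and the minima on both sides were optimised at B3LYP-D3(BJ)/def2-SVP in gas phase, and every other level named here is a single point on those structures. A barrier belongs to a level, so a careful reader asks for more than one. How high is the saddle point at the level that located it? What do other levels give for the same structures? What follows is electronic energy at B3LYP-D3(BJ)/def2-SVP in the gas phase wherever nothing else is named, with each barrier counted from the minimum at the reactant end of the path. At the level that located the saddle point, the calculation arrives at a 38.9 kcal/mol barrier in electronic energy above the minimum at the reactant end of the path at B3LYP-D3(BJ)/def2-SVP in the gas phase.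

What does a second basis set give? A single point on the same structures brings a 35.5 kcal/mol barrier in electronic energy above the minimum at the reactant end of the path at B3LYP-D3(BJ)/def2-TZVP//B3LYP-D3(BJ)/def2-SVP in the gas phase. Another functional is the next test, and here the calculation arrives at a 47.5 kcal/mol barrier in electronic energy above the minimum at the reactant end of the path at M06-2X/6-31G(d)//B3LYP-D3(BJ)/def2-SVP in the gas phase. Its partner on the other basis set carries a 45.2 kcal/mol barrier in electronic energy above the minimum at the reactant end of the path at M06-2X/def2-TZVP//B3LYP-D3(BJ)/def2-SVP in the gas phase. Two levels remain to be asked. One carries a 45.1 kcal/mol barrier in electronic energy above the minimum at the reactant end of the path at PBE0-D3(BJ)/def2-TZVP//B3LYP-D3(BJ)/def2-SVP in the gas phase. The other carries a 49.6 kcal/mol barrier in electronic energy above the minimum at the reactant end of the path at ωB97X-D/def2-SVP//B3LYP-D3(BJ)/def2-SVP in the gas phase.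

Now the reaction energies, level by level in the same order. The step carries a 17.9 kcal/mol reaction energy in electronic energy between the minima at the two ends of the path at B3LYP-D3(BJ)/def2-SVP in the gas phase, and the next single point brings a 12.4 kcal/mol reaction energy in electronic energy between the minima at the two ends of the path at B3LYP-D3(BJ)/def2-TZVP//B3LYP-D3(BJ)/def2-SVP in the gas phase. The following pair of levels brings a 22.3 kcal/mol reaction energy in electronic energy between the minima at the two ends of the path at M06-2X/6-31G(d)//B3LYP-D3(BJ)/def2-SVP in the gas phase and a 16.0 kcal/mol reaction energy in electronic energy between the minima at the two ends of the path at M06-2X/def2-TZVP//B3LYP-D3(BJ)/def2-SVP in the gas phase. The remaining two bring a 24.3 kcal/mol reaction energy in electronic energy between the minima at the two ends of the path at PBE0-D3(BJ)/def2-TZVP//B3LYP-D3(BJ)/def2-SVP in the gas phase and a 25.3 kcal/mol reaction energy in electronic energy between the minima at the two ends of the path at ωB97X-D/def2-SVP//B3LYP-D3(BJ)/def2-SVP in the gas phase.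

How far does each barrier stand from the one at the level that supplied the structures? For the second basis set, set against B3LYP-D3(BJ)/def2-SVP, B3LYP-D3(BJ)/def2-TZVP//B3LYP-D3(BJ)/def2-SVP lowers the barrier, counted from the minimum at the reactant end of the path, by 3.3 kcal/mol, both in electronic energy in the gas phase. For the next level, set against B3LYP-D3(BJ)/def2-SVP, M06-2X/6-31G(d)//B3LYP-D3(BJ)/def2-SVP raises the barrier, counted from the minimum at the reactant end of the path, by 8.7 kcal/mol, both in electronic energy in the gas phase. On its partner, set against B3LYP-D3(BJ)/def2-SVP, M06-2X/def2-TZVP//B3LYP-D3(BJ)/def2-SVP raises the barrier, counted from the minimum at the reactant end of the path, by 6.4 kcal/mol, both in electronic energy in the gas phase. Of the remaining two, set against B3LYP-D3(BJ)/def2-SVP, PBE0-D3(BJ)/def2-TZVP//B3LYP-D3(BJ)/def2-SVP raises the barrier, counted from the minimum at the reactant end of the path, by 6.2 kcal/mol, both in electronic energy in the gas phase. And for the final level, set against B3LYP-D3(BJ)/def2-SVP, ωB97X-D/def2-SVP//B3LYP-D3(BJ)/def2-SVP raises the barrier, counted from the minimum at the reactant end of the path, by 10.7 kcal/mol, both in electronic energy in the gas phase.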